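Notes to self, structures first: `C/[CH:2]=[CH:3]/[CH:1]=[CH2:5].Fc1cc(F)cc(C[CH:8]=[O:4])c1>>C[C@@H:2]1[CH:3]=[CH:1][CH2:5][O:4][C@H:8]1Cc1cc(F)cc(F)c1`. C2 carries a methyl group, and C5 is the bare methylene end of the diene. C3 and C1 bear only hydrogen. C8 is the aldehyde carbon, double-bonded to O4, and a methylene links it to a difluorophenyl ring.

The step drawn here, read from left to right, is a hetero-Diels-Alder reaction of a diene with a heterodienophile.

As drawn, C2-C8 and C5-O4 form as new bonds. C3-C1 rises to a double bond, while C2-C3, C1-C5 and C8-O4 each drop to a single bond. The path taken here is exo, with the reacting atoms in a ring of six at the transition state.

The forecaster reasoned that an aldehyde with no acid or metal at its oxygen would be a poor dienophile, and it expected a large orbital gap to a mildly alkyl-substituted diene. It thought the methyl group would help the diene slightly, but it reasoned that the group would also add cost at the forming bond. The forecaster argued that the difluorophenyl ring should act only inductively through the methylene and make C8 somewhat more electrophilic. The forecaster judged that the barrier should rest on this balance. For the reaction energy, the forecaster reasoned that the strong carbon-oxygen double bond would make the exchange less favorable than a carbon-only cycloaddition. It also expected the loss of diene conjugation to cost a little. The step should then be moderately exothermic.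

Now the energies. Unless something else is named, an energy here is an electronic energy at ωB97M-V/def2-TZVP on geometries from B3LYP-D3(BJ)/def2-SVP in the gas phase and a barrier is counted from the separated molecules. The calculation gives a barrier of 25.6 kcal/mol at ωB97M-V/def2-TZVP//B3LYP-D3(BJ)/def2-SVP in the gas phase, in electronic energy, above the separated molecules. The blind forecast of 27.0 kcal/mol for the barrier in electronic energy above the separated molecules at ωB97M-V/def2-TZVP//B3LYP-D3(BJ)/def2-SVP in the gas phase lies 1.4 kcal/mol over the calculated value and counts as a hit.

Where else can the count start? A second starting point gives a barrier of 27.4 kcal/mol at ωB97M-V/def2-TZVP//B3LYP-D3(BJ)/def2-SVP in the gas phase, in electronic energy, above the complex of the two partners. How far apart do the two zeros lie on the geometry's own level? Counted from the complex of the two partners the barrier in electronic energy at B3LYP-D3(BJ)/def2-SVP in the gas phase is 3.5 kcal/mol higher than counted from the separated molecules. The depth of the complex is no sharp number here: in a double-zeta basis close partners borrow each other's basis functions, and that lowers both the complex and the transition state by a few kcal/mol against the separated molecules.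

Next comes the level of theory, with the structures left untouched. Here level after level on the same structures (the saddle point and the minima on both sides, from B3LYP-D3(BJ)/def2-SVP), the barrier in electronic energy above the separated molecules in the gas phase reads 19.4 kcal/mol at B3LYP-D3(BJ)/def2-SVP, 23.8 kcal/mol at M06-2X/6-311+G(d,p), 26.6 kcal/mol at ωB97X-D/def2-TZVP and 25.6 kcal/mol at ωB97M-V/def2-TZVP. Set against the geometry's own level, going from B3LYP-D3(BJ)/def2-SVP to M06-2X/6-311+G(d,p)//B3LYP-D3(BJ)/def2-SVP, in electronic energy in the gas phase, raises the barrier, counted from the separated molecules, by 4.4 kcal/mol. The second comparison reads the same way: going from B3LYP-D3(BJ)/def2-SVP to ωB97X-D/def2-TZVP//B3LYP-D3(BJ)/def2-SVP, in electronic energy in the gas phase, raises the barrier, counted from the separated molecules, by 7.2 kcal/mol.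

Two solvents come last, each in two continuum models. The barrier, counted from the separated molecules, rises by 2.8 kcal/mol on the way from the gas phase into a conductor-like polarizable continuum model of acetonitrile, at B3LYP-D3(BJ)/def2-SVP, in electronic energy. With the second model, the barrier, counted from the separated molecules, rises by 3.1 kcal/mol on the way from the gas phase into the SMD (solvation model based on density) continuum model of acetonitrile, at B3LYP-D3(BJ)/def2-SVP, in electronic energy. Toluene is next: the barrier, counted from the separated molecules, rises by 1.5 kcal/mol on the way from the gas phase into a conductor-like polarizable continuum model of toluene, at B3LYP-D3(BJ)/def2-SVP, in electronic energy. With its second model, the barrier, counted from the separated molecules, rises by 2.1 kcal/mol on the way from the gas phase into the SMD (solvation model based on density) continuum model of toluene, at B3LYP-D3(BJ)/def2-SVP, in electronic energy.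

Last, where the step leads. The path ends with a reaction energy of -26.1 kcal/mol at ωB97M-V/def2-TZVP//B3LYP-D3(BJ)/def2-SVP in the gas phase, in electronic energy, between the minima at the two ends of the path. The geometry's own level has a reaction energy of -23.3 kcal/mol at B3LYP-D3(BJ)/def2-SVP in the gas phase, in electronic energy, between the minima at the two ends of the path. The calculation also holds a reaction energy of -27.9 kcal/mol at ωB97M-V/def2-TZVP//B3LYP-D3(BJ)/def2-SVP in the gas phase, in electronic energy, between the separate, relaxed molecules of the two sides. The blind forecast of -13.0 kcal/mol for the reaction energy in electronic energy between the separate, relaxed molecules of the two sides at ωB97M-V/def2-TZVP//B3LYP-D3(BJ)/def2-SVP in the gas phase lies 14.9 kcal/mol over the calculated value.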